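Student: In `C[C:3](=[NH:7])[CH3:1].NC[CH:4]=[CH2:9]>>C[C:3]([NH:7][CH:4](CN)[CH3:9])=[CH2:1]`, how high is the barrier, and what does the transition state look like?

Tutor: The forecaster pictured a concerted ene step on first seeing these structures. As drawn, C1-H1 breaks, C9-H1 and C4-N7 form, C3-N7 drops to a single bond, C1-C3 rises to a double bond and C4-C9 drops to a single bond. At the transition state the reacting atoms form a ring of six atoms: C1, H1, C9, C4, N7 and C3. Partner A is `C[C:3]([CH3:1])=[NH:7]`, which bears C1, H1, C3 and N7, and partner B is `[CH2:9]=[CH:4]CN`, which bears C4 and C9.

The forecaster reasoned that neither partner carries an activating group. It reasoned that a strong carbon-hydrogen bond must be substantially broken, while the gain from the new bonds should come only later. It thought the nitrogen of partner A would help slightly as the bonding end. The forecaster inferred a figure for the barrier above the complex from these points. It assumed a roughly synchronous rearrangement. It expected a stretched C1-H1 and a C4-N7 that would still be long. It reasoned that bonding changes partly made in both directions should put the transition state in the centre of the path.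

Now let us go through the calculation, starting with the new carbon-nitrogen bond. This bond comes to C4-N7 measuring 1.45 Å at the product end of the path. On the way there the optimised structure has C4-N7 measuring 2.04 Å at the transition state. On that distance, the forecast of 2.05 Å for C4-N7 is 0.01 Å longer than the calculated value and counts as a hit.

Next is the carbon-hydrogen bond that breaks, which starts from C1-H1 measuring 1.10 Å at the reactant end of the path. The same bond then has C1-H1 measuring 1.39 Å at the transition state. The forecast of 1.35 Å for C1-H1 is 0.04 Å shorter than the calculated value and counts as a hit. The hydrogen's new bond has C9-H1 measuring 1.40 Å, on its way to C9-H1 measuring 1.10 Å at the product end of the path.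

Now the energy. Barriers are counted from the complex of the two partners; unless something else is named they are given in electronic energy, in the gas phase, at ωB97M-V/def2-TZVP//B3LYP-D3(BJ)/def2-SVP. Starting from the separated molecules, a first figure for the climb is a barrier in electronic energy above the separated molecules at B3LYP-D3(BJ)/def2-SVP in the gas phase that comes to 30.4 kcal/mol. It can be split by what each partner pays: the 33.4 kcal/mol of electronic energy to distort partner A, the 19.3 kcal/mol of electronic energy to distort partner B and the electronic interaction energy of -22.3 kcal/mol between them add up to the barrier of 30.4 kcal/mol in electronic energy above the separated molecules at B3LYP-D3(BJ)/def2-SVP in the gas phase. The electronic distortion energy of partner B at B3LYP-D3(BJ)/def2-SVP in the gas phase, 19.3 kcal/mol, is smaller than that of partner A, 33.4 kcal/mol. Counted from the complex, the calculation reaches a barrier in electronic energy above the complex of the two partners at ωB97M-V/def2-TZVP//B3LYP-D3(BJ)/def2-SVP in the gas phase that comes to 42.2 kcal/mol. As for the height of the climb, the blind forecast of 37.0 kcal/mol for the barrier in electronic energy above the complex of the two partners at ωB97M-V/def2-TZVP//B3LYP-D3(BJ)/def2-SVP in the gas phase lies 5.2 kcal/mol under the calculated value. The overall balance of the step is a reaction energy in electronic energy between the minima at the two ends of the path at ωB97M-V/def2-TZVP//B3LYP-D3(BJ)/def2-SVP in the gas phase that comes to -16.9 kcal/mol.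

How far have the bonds come at the saddle point? By bond order is meant the Wiberg bond order in the IAO basis, by charge the IAO charge, at B3LYP-D3(BJ)/def2-SVP. The three bonds that form or break stand at C9-H1 with a bond order of 0.45 at the transition state, C4-N7 with a bond order of 0.44 and C1-H1 with a bond order of 0.46. The other three bonds show C1-C3 with a bond order of 1.32, C3-N7 with a bond order of 1.52 and C4-C9 with a bond order of 1.38. Measured against their start and finish, C9-H1 has made 47% of its change in bond order. Likewise, C4-N7 has made 44% of its change in bond order, and C1-H1 has made 52% of its change in bond order. On average the three forming and breaking bonds stand at 48% of their change in bond order. The calculation assigns a synchronicity of 0.96 at the transition state. The alkene carbon that takes the hydrogen goes from C9 with a charge of -0.30 e at the reactant end of the path to C9 with a charge of -0.40 e at the transition state. Along the path the bonds change in one stage. The blind forecast that the transition state would be central holds: this is a central transition state.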